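Read from the drawn structures, `CC[C:2]#[N+:6][N-:7]C` carries an ethyl group on C2 and a methyl group on N7, with N6 between them bearing the formal positive charge and N7 the negative one. Its partner `C[C:4]#[C:5]Br` is an alkyne with a methyl group on C4 and a bromine atom on C5. In the product `CC[c:2]1[n:6][n:7](C)[c:5](Br)[c:4]1C` the ethyl-bearing carbon is joined to the methyl-bearing carbon, and the methylated nitrogen to the brominated carbon. C2-C4 forms and N7-C5 forms, and these are the two new bonds of the step. The triple bond C4-C5 of the alkyne is drawn as an aromatic ring bond of the product, and so is the triple bond C2-N6 of its partner. At the saddle point the reacting atoms C2, N6, N7, C5 and C4 make up a ring of five atoms.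

The stationary points were optimised at B3LYP-D3(BJ)/def2-SVP, and each further level enters as a single point on those structures. How high is the barrier at the level of the optimisation, and by how much does the number differ when another level is applied to the same stationary points? The convention comes before any value: unless something else is named, an energy here is an electronic energy at B3LYP-D3(BJ)/def2-SVP in the gas phase, and a barrier is counted from the separated molecules.

For this cycloaddition the optimisation level yields a barrier of 5.7 kcal/mol in electronic energy above the separated molecules at B3LYP-D3(BJ)/def2-SVP in the gas phase. The companion quantity is a -113.4 kcal/mol reaction energy in electronic energy between the separate, relaxed molecules of the two sides at B3LYP-D3(BJ)/def2-SVP in the gas phase.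

What does the dispersion term contribute? With the term left out, the same stationary points give a barrier of 13.1 kcal/mol in electronic energy above the separated molecules at B3LYP/def2-SVP//B3LYP-D3(BJ)/def2-SVP in the gas phase. Stated as a difference, at B3LYP-D3(BJ)/def2-SVP, in electronic energy, the D3(BJ) dispersion term lowers the barrier, counted from the separated molecules, by 7.4 kcal/mol.

The next level keeps the basis set and the dispersion term. Here the result is a barrier of 5.7 kcal/mol in electronic energy above the separated molecules at PBE0-D3(BJ)/def2-SVP//B3LYP-D3(BJ)/def2-SVP in the gas phase. As for the difference, going from B3LYP-D3(BJ)/def2-SVP to PBE0-D3(BJ)/def2-SVP//B3LYP-D3(BJ)/def2-SVP, in electronic energy in the gas phase, moves the barrier, counted from the separated molecules, by 0.1 kcal/mol, which counts as about the same. The reaction energy there is a -123.8 kcal/mol reaction energy in electronic energy between the separate, relaxed molecules of the two sides at PBE0-D3(BJ)/def2-SVP//B3LYP-D3(BJ)/def2-SVP in the gas phase.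

With the triple-zeta basis set the calculation finds a barrier of 7.6 kcal/mol in electronic energy above the separated molecules at PBE0-D3(BJ)/def2-TZVP//B3LYP-D3(BJ)/def2-SVP in the gas phase. Against the optimisation level, going from B3LYP-D3(BJ)/def2-SVP to PBE0-D3(BJ)/def2-TZVP//B3LYP-D3(BJ)/def2-SVP, in electronic energy in the gas phase, raises the barrier, counted from the separated molecules, by 1.9 kcal/mol.

The remaining level returns a barrier of 11.0 kcal/mol in electronic energy above the separated molecules at ωB97X-D/def2-TZVP//B3LYP-D3(BJ)/def2-SVP in the gas phase. Its reaction energy is a -113.4 kcal/mol reaction energy in electronic energy between the separate, relaxed molecules of the two sides at ωB97X-D/def2-TZVP//B3LYP-D3(BJ)/def2-SVP in the gas phase. For the barrier, going from B3LYP-D3(BJ)/def2-SVP to ωB97X-D/def2-TZVP//B3LYP-D3(BJ)/def2-SVP, in electronic energy in the gas phase, raises the barrier, counted from the separated molecules, by 5.3 kcal/mol.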